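`[CH3:9][OH:7].COC(=O)c1ccc(/[CH:6]=[N:4]/C)cc1>>[CH2:9]=[O:7].COC(=O)c1ccc([CH2:6][NH:4]C)cc1`

`[CH3:9][OH:7].C/[N:4]=[CH:6]/C1OCCO1>>[CH2:9]=[O:7].C[NH:4][CH2:6]C1OCCO1`

Read from left to right, both reactions drawn here are of one class: each is an uncatalysed transfer of two hydrogens from an alcohol to an imine.

What stays the same in the 4-(methoxycarbonyl)phenyl member and the 1,3-dioxolan-2-yl member is the alcohol, methanol, and the working part of the imine: a C6-N4 double bond with a methyl group on N4 and one hydrogen on C6. In methanol, H9 is one of the hydrogens on carbon C9, and H7 is the hydrogen on oxygen O7. The bonds change the same way in both members. H9-C9 breaks and H9-C6 forms, which puts H9 on the imine carbon. O7-H7 breaks and H7-N4 forms, which puts H7 on the imine nitrogen. C9-O7 rises to a double bond, and C6-N4 drops to a single bond.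

The one group that is changed stands directly on C6, an atom that gains a bond to the former H9. In the 4-(methoxycarbonyl)phenyl member, C6 carries a benzene ring, and that ring bears a methoxycarbonyl group at the position opposite C6. In the 1,3-dioxolan-2-yl member, C6 carries the ring carbon that lies between two ring oxygens. That ring has five atoms: two oxygens and three carbons. Each reaction gives formaldehyde from C9 and O7, along with a secondary amine in which N4 bears the methyl group, the former H7 and C6, and C6 is a methylene carrying the changed group.

Either member's barrier starts from the separated molecules; a gap is called only where it is larger than 1.0 kcal/mol; each structure is the one optimised at B3LYP-D3(BJ)/def2-SVP, whatever the level of its energy; the barriers are given in electronic energy, in the gas phase.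

At B3LYP-D3(BJ)/def2-SVP the barrier is 21.1 kcal/mol for the 4-(methoxycarbonyl)phenyl member and 17.7 kcal/mol for the 1,3-dioxolan-2-yl member; the 1,3-dioxolan-2-yl member's is the lower by 3.4 kcal/mol.

At ωB97M-V/def2-TZVP one finds a barrier of 31.3 kcal/mol for the 4-(methoxycarbonyl)phenyl member and of 29.7 kcal/mol for the 1,3-dioxolan-2-yl member: the 1,3-dioxolan-2-yl member has the lower barrier, by 1.6 kcal/mol.

With the change of level the 4-(methoxycarbonyl)phenyl member's barrier moves by +10.2 kcal/mol and the 1,3-dioxolan-2-yl member's by +12.0 kcal/mol; the gap between the two, counted as the 1,3-dioxolan-2-yl member's barrier less the 4-(methoxycarbonyl)phenyl member's, changes from -3.4 kcal/mol to -1.6 kcal/mol, by 1.8 kcal/mol.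

Over 166 counted pairs, made of 154 reactions of this class, a barrier's move has a median size of 10.8 kcal/mol, a gap's move one of 0.4 kcal/mol, and eight of ten gaps move by no more than 0.7 kcal/mol; 95 of the pairs have a gap that is called at B3LYP-D3(BJ)/def2-SVP: at ωB97M-V/def2-TZVP the order is kept in 77 of these, turned round in none and too close to call in 18; the count takes in this pair too.

Turning to a further pair of the class, the gap at B3LYP-D3(BJ)/def2-SVP stands for the gap at ωB97M-V/def2-TZVP, give or take 0.7 kcal/mol in eight cases of ten; against a gap's 0.4 kcal/mol, a barrier's own median move is 10.8 kcal/mol: twice as much or more; the 0.7 kcal/mol comes from the spread of the gaps' moves and says nothing of the error of either level.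

With 1.8 kcal/mol, the move of this pair's gap lies beyond the allowance of 0.7 kcal/mol; the pair's order holds: the 1,3-dioxolan-2-yl member has the lower barrier at B3LYP-D3(BJ)/def2-SVP and at ωB97M-V/def2-TZVP.

How often such an estimate holds was counted on some computed cases of the class; for further cases it may hold less often.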